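From the structures `OC(=O)c1c(=O)n2cc(F)c(nc2c(c1)-c1c(F)cc(F)cc1)N1C[C@H](CC1)[N:1]([C@H](C)C(N[C@@H](C(=O)O)C)=O)CCC[CH2:2][Br:8]>>c1(cc(F)c(cc1)-c1c2nc(c(cn2c(=O)c(c1)C(=O)O)F)N1CC[C@H]([N+:1]2([C@@H](C(=O)N[C@H](C)C(O)=O)C)[CH2:2]CCC2)C1)F.[Br-:8]` one would expect the lone pair of N1 to attack C2 from the back and to expel bromide. The drawing shows a ring closure in which an amine expels bromide from its own chain. Two bonds change: N1-C2 forms and C2-Br8 breaks. In the product the new ring holds one nitrogen and four carbons.

The forecaster judged this five-membered closure favourable. It reasoned that the main difficulty would be a neutral molecule turning into a separated cation and anion in the gas phase. That charge separation was expected to be expensive; the forecaster inferred a late, strongly polarised transition state with bromide well detached. Bromide should help as a good leaving group. The forecaster argued that the two secondary carbons on the nitrogen should raise the barrier. The carbonyl next to the amine should slightly weaken its nucleophilicity. The amide hydrogen and the acid hydrogens might fold toward the departing bromide, and they should offset part of the cost of charge separation. The reactant might itself be folded, which would limit that gain. The forecaster concluded that the barrier would be lower than for an unassisted intermolecular reaction of this type. For the geometry, it reasoned that a late transition state would have a strongly stretched carbon-bromine bond, and that the forming nitrogen-carbon bond would be fairly advanced.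

A neural network potential named OrbMol v2 gave the energies and geometries. Throughout, barriers count from the reactant-side minimum, as gas-phase free energy (1 atm, 298 K, low modes after Grimme). For this ring closure the computation returns a 28.1 kcal/mol barrier. The blind forecast of 25.0 kcal/mol for the barrier lies 3.1 kcal/mol under the calculated value. The closure also carries a 9.1 kcal/mol reaction energy, between the minima at either end, where the products stay together as an ion pair. One starting conformer lies behind the barrier.

Now the geometry. GFN2-xTB provided the bond orders, of Wiberg's kind. The carbon-bromine bond appears with a C2-Br8 distance of 1.95 Å at the reactant end of the path and C2-Br8 measuring 2.55 Å at the saddle. The forecast of 2.60 Å for C2-Br8 is 0.05 Å longer than the calculated value. The optimised saddle point has a bond order of 0.52 for C2-Br8, beside a bond order of 0.36 for N1-C2. The new nitrogen-carbon bond appears with N1-C2 of length 1.53 Å at the product end and N1-C2 measuring 1.99 Å in the transition structure. The guess of 2.05 Å for N1-C2 is 0.06 Å longer than the calculated value. The potential imitates ωB97M-V with def2-TZVPD. The uphill reaction energy belongs to the gas phase. A polar solvent stabilises the ammonium and bromide ions, and there such a ring closure runs downhill.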